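In which ring of atoms do the bonds change in `CO/[CH:2]=[CH:6]/[CH:3]=[CH2:7].C[C:8](c1ccco1)=[S:1]>>CO[C@@H:2]1[CH:6]=[CH:3][CH2:7][C@@:8](C)(c2ccco2)[S:1]1`? As drawn, from left to right, this step is a hetero-Diels-Alder reaction of a diene with a thiocarbonyl compound. The bonds change in the ring of six reacting atoms at the saddle point of this exo transition state: S1, C8, C7, C3, C6 and C2. The diene is a chain of four carbons with its double bonds at C6-C2 and C7-C3, linked through C3-C6. C2 bears a methoxy group and one hydrogen, and C7 is a methylene end. The thiocarbonyl compound is a thioketone. Its C8 is double-bonded to S1 and bears a methyl group and a furyl group, attached through the furan carbon beside the ring oxygen. C7-C8 forms, and C2-S1 forms. C6-C2 drops to a single bond, C7-C3 drops to a single bond, C8-S1 drops to a single bond, and C3-C6 rises to a double bond. The product has a new six-membered ring with S1 as its one heteroatom, and in this ring C2 and C8 are stereocentres, each bonded to S1. In the steps of this class two molecules meet at the saddle point; either barrier is a height above the separated molecules; energies, harmonic frequencies and geometries are from B3LYP-D3(BJ)/def2-SVP, gas phase. To the electronic barrier is added the change in zero-point energy, the energy that a molecule's vibrations keep even at absolute zero. This step's barrier is 7.5 kcal/mol in electronic energy and 8.7 kcal/mol with zero-point energy: a correction of +1.2 kcal/mol. In the 148 steps counted for this class the median correction is +1.4 kcal/mol, four in five from +0.9 kcal/mol to +1.8 kcal/mol; this step's correction lies inside that range. An estimate for a further step of the class: its electronic barrier and 1.4 kcal/mol on top, give or take 0.5 kcal/mol; at least four counted steps in five bear that out. This step's own sum, 8.9 kcal/mol, misses the computed 8.7 kcal/mol by 0.2 kcal/mol: inside the margin.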